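In `C[C:3]#[C:2]C.COc1cccc([S:5][OH:6])c1>>COc1cccc([S@:5](/[C:2](C)=[CH:3]/C)=[O:6])c1`, C2-S5 and C3-H6 form and O6-H6 breaks. The step drawn here, read from left to right, is a syn addition of a sulfenic acid to an alkyne over five centres, giving the vinyl sulfoxide. The atoms S5, O6, H6, C3 and C2 are the ones named in these changes. The benzene ring with its methoxy group stands on S5 on both sides of the arrow. In the sulfenic acid `COc1cccc([S:5][OH:6])c1`, S5 has two single bonds, one to the ring and one to O6, and O6 carries H6. In the product `C/[CH:3]=[C:2](\C)[S@:5](=[O:6])c1cccc(OC)c1`, S5 has three neighbours: the ring, C2, and O6, which is drawn with a double bond to S5 and has lost H6. C3-C2 is a triple bond in the alkyne `C[C:3]#[C:2]C` and a double bond in the product. Each of these two carbons keeps its methyl group, C2 gains S5 as its new neighbour and C3 gains H6.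

How high is the barrier of this step? From which zero is it counted, and what becomes of the number when other levels of theory are applied to the same structures? Unless something else is named, an energy here is an electronic energy at ωB97M-V/def2-TZVP on geometries from B3LYP-D3(BJ)/def2-SVP in the gas phase and a barrier is counted from the separated molecules. Counted in that way, the step has a 15.6 kcal/mol barrier at ωB97M-V/def2-TZVP//B3LYP-D3(BJ)/def2-SVP in the gas phase, in electronic energy, above the separated molecules. The two partners also form a complex, and this minimum at the reactant end of the path is a second zero. Taken from that complex, the same saddle point has a 24.4 kcal/mol barrier at ωB97M-V/def2-TZVP//B3LYP-D3(BJ)/def2-SVP in the gas phase, in electronic energy, above the complex of the two partners. How far apart do the two zeros lie on the level of the geometries? Counted from the complex of the two partners the barrier in electronic energy at B3LYP-D3(BJ)/def2-SVP in the gas phase is 11.2 kcal/mol higher than counted from the separated molecules. One caution: in a basis of this size each partner borrows the other's basis functions once the two are close, which lowers the complex and the transition state by a few kcal/mol against the separated molecules (basis-set superposition).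

The next question concerns the level of theory. What does each method give for one and the same set of structures? Side by side, the barrier in electronic energy above the separated molecules in the gas phase, always with the saddle point and the minima on both sides as optimised at B3LYP-D3(BJ)/def2-SVP, comes to 9.5 kcal/mol at B3LYP-D3(BJ)/def2-SVP, 16.4 kcal/mol at B3LYP/6-31G(d), 15.7 kcal/mol at M06-2X/6-31G(d), 17.6 kcal/mol at ωB97X-D/6-311+G(d,p) and 15.6 kcal/mol at ωB97M-V/def2-TZVP. Each of these numbers can then be set against the level of the geometries. Going from B3LYP-D3(BJ)/def2-SVP to B3LYP/6-31G(d)//B3LYP-D3(BJ)/def2-SVP, in electronic energy in the gas phase, raises the barrier, counted from the separated molecules, by 6.9 kcal/mol. In the same way, going from B3LYP-D3(BJ)/def2-SVP to M06-2X/6-31G(d)//B3LYP-D3(BJ)/def2-SVP, in electronic energy in the gas phase, raises the barrier, counted from the separated molecules, by 6.2 kcal/mol. Likewise, going from B3LYP-D3(BJ)/def2-SVP to ωB97X-D/6-311+G(d,p)//B3LYP-D3(BJ)/def2-SVP, in electronic energy in the gas phase, raises the barrier, counted from the separated molecules, by 8.1 kcal/mol.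

Where does the step lead? The step has a reaction energy of -11.1 kcal/mol at B3LYP-D3(BJ)/def2-SVP in the gas phase, in electronic energy, between the minima at the two ends of the path. It also has a reaction energy of -18.2 kcal/mol at ωB97M-V/def2-TZVP//B3LYP-D3(BJ)/def2-SVP in the gas phase, in electronic energy, between the minima at the two ends of the path.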